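Notes to self on one step, drawn as `c1cc(C2CC2)[c:2]([N:5]=[N+:1]=[N-:3])[n:7]c1>>c1cc(C2CC2)[c:2]2[n:5][n:1][n:3][n:7]2c1`.

On the left, an azide chain hangs on C2 of a six-membered ring through N5, with N1 in the middle of the chain carrying the formal plus charge and N3 at its end carrying the formal minus. The ring nitrogen N7 is the direct neighbour of C2. On the other side of C2, the next ring carbon carries the cyclopropyl group. The bond to make is N7-N3, and no bond is drawn as breaking. The right side has a five-membered ring, all nitrogen but for one carbon, fused to the six-membered ring, and the cyclopropyl group stays where it was.

As drawn, from left to right, this step is an azide-tetrazole ring closure.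

The saddle point and the minima on both sides were optimised at B3LYP-D3(BJ)/def2-SVP, and every other level below is a single point on those geometries. How high is the barrier of this step? How far does that number differ from level to level? And what separates the two sides in energy? What follows is electronic energy at B3LYP-D3(BJ)/def2-SVP in the gas phase wherever nothing else is named, with each barrier counted from the reactant at its lowest located minimum.

Shifts come before barriers. Changing the basis set alone comes up in the opening comparison: going from B3LYP-D3(BJ)/def2-SVP to B3LYP-D3(BJ)/6-31G(d)//B3LYP-D3(BJ)/def2-SVP, in electronic energy in the gas phase, lowers the barrier, counted from the reactant at its lowest located minimum, by 2.6 kcal/mol. Next, keeping the basis set and changing the functional, going from B3LYP-D3(BJ)/def2-SVP to PBE0-D3(BJ)/def2-SVP//B3LYP-D3(BJ)/def2-SVP, in electronic energy in the gas phase, moves the barrier, counted from the reactant at its lowest located minimum, by 0.3 kcal/mol, which counts as about the same. Then that same functional appears with another basis set, and going from B3LYP-D3(BJ)/def2-SVP to PBE0-D3(BJ)/def2-TZVP//B3LYP-D3(BJ)/def2-SVP, in electronic energy in the gas phase, moves the barrier, counted from the reactant at its lowest located minimum, by 0.3 kcal/mol, which counts as about the same. Back on the original basis set with one more functional, going from B3LYP-D3(BJ)/def2-SVP to ωB97X-D/def2-SVP//B3LYP-D3(BJ)/def2-SVP, in electronic energy in the gas phase, raises the barrier, counted from the reactant at its lowest located minimum, by 1.4 kcal/mol. In the remaining comparison, functional and basis set both differ: going from B3LYP-D3(BJ)/def2-SVP to M06-2X/def2-TZVP//B3LYP-D3(BJ)/def2-SVP, in electronic energy in the gas phase, raises the barrier, counted from the reactant at its lowest located minimum, by 3.3 kcal/mol.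

Now the barriers themselves, in that order of levels. The level of the geometries gives a 19.5 kcal/mol barrier in electronic energy above the reactant at its lowest located minimum at B3LYP-D3(BJ)/def2-SVP in the gas phase. The swapped basis set brings a 16.9 kcal/mol barrier in electronic energy above the reactant at its lowest located minimum at B3LYP-D3(BJ)/6-31G(d)//B3LYP-D3(BJ)/def2-SVP in the gas phase. The next level has a 19.8 kcal/mol barrier in electronic energy above the reactant at its lowest located minimum at PBE0-D3(BJ)/def2-SVP//B3LYP-D3(BJ)/def2-SVP in the gas phase. Its companion on the other basis set shows a 19.2 kcal/mol barrier in electronic energy above the reactant at its lowest located minimum at PBE0-D3(BJ)/def2-TZVP//B3LYP-D3(BJ)/def2-SVP in the gas phase. The level after that returns a 20.9 kcal/mol barrier in electronic energy above the reactant at its lowest located minimum at ωB97X-D/def2-SVP//B3LYP-D3(BJ)/def2-SVP in the gas phase. The list of barriers closes with a 22.8 kcal/mol barrier in electronic energy above the reactant at its lowest located minimum at M06-2X/def2-TZVP//B3LYP-D3(BJ)/def2-SVP in the gas phase.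

Now the reaction energies, in the same order of levels. The level of the geometries gives a -0.5 kcal/mol reaction energy in electronic energy between the separate, relaxed molecules of the two sides at B3LYP-D3(BJ)/def2-SVP in the gas phase. The swapped basis set brings a -3.9 kcal/mol reaction energy in electronic energy between the separate, relaxed molecules of the two sides at B3LYP-D3(BJ)/6-31G(d)//B3LYP-D3(BJ)/def2-SVP in the gas phase. The next level has a -4.7 kcal/mol reaction energy in electronic energy between the separate, relaxed molecules of the two sides at PBE0-D3(BJ)/def2-SVP//B3LYP-D3(BJ)/def2-SVP in the gas phase. Its companion on the other basis set shows a -6.1 kcal/mol reaction energy in electronic energy between the separate, relaxed molecules of the two sides at PBE0-D3(BJ)/def2-TZVP//B3LYP-D3(BJ)/def2-SVP in the gas phase. The level after that returns a -4.7 kcal/mol reaction energy in electronic energy between the separate, relaxed molecules of the two sides at ωB97X-D/def2-SVP//B3LYP-D3(BJ)/def2-SVP in the gas phase. The list closes with a -3.9 kcal/mol reaction energy in electronic energy between the separate, relaxed molecules of the two sides at M06-2X/def2-TZVP//B3LYP-D3(BJ)/def2-SVP in the gas phase.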